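`C[C@:3](O)([CH2:8][CH:2]=[CH2:5])[CH:9]=[CH2:6]>>C/[C:3](O)=[CH:9]\[CH2:6][CH2:5][CH:2]=[CH2:8]`

`C[C@:3](c1ccccc1)([CH2:8][CH:2]=[CH2:5])[CH:9]=[CH2:6]>>C/[C:3](c1ccccc1)=[CH:9]\[CH2:6][CH2:5][CH:2]=[CH2:8]`

Taken from left to right as drawn, the one reaction is a Cope rearrangement and so is the other.

The same six carbons carry the labels in the hydroxy member and in the phenyl member, and a methyl group stands on C3 in both. On the left-hand side of each reaction stands an open-chain diene whose labelled atoms run C5, C2, C8, C3, C9, C6, with C5 and C6 as its two methylene ends. C5 is doubly bonded to C2, C9 is doubly bonded to C6, and C3 is a saturated carbon. On the right-hand side stands another open-chain diene, whose labelled atoms run C3, C9, C6, C5, C2, C8. In both reactions C5-C6 forms and C8-C3 breaks. C2-C8 rises to a double bond, and so does C3-C9. C5-C2 drops to a single bond, and so does C9-C6. The one group changed from member to member is the group on C3: a hydroxy group in the hydroxy member, a phenyl group in the phenyl member. It stands directly on C3 on each side, and C3 is an atom whose bonds change: on the left-hand side it is one end of C8-C3, on the right-hand side one end of the double bond C3-C9.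

One definition serves both members: right-hand side less left-hand side, taken between the reactant and the product, each at its lowest located minimum; reactants and products keep the structures optimised at B3LYP-D3(BJ)/def2-SVP, at whichever level their energy is computed; gas phase and electronic energy are common to the four reaction energies; which member has the lower, that is the more negative, reaction energy is said only for differences above 1.0 kcal/mol.

At B3LYP-D3(BJ)/def2-SVP the reaction energy of the hydroxy member is -3.8 kcal/mol and that of the phenyl member -5.8 kcal/mol: the phenyl member is lower in reaction energy by 2.0 kcal/mol.

The reaction energies at B3LYP-D3(BJ)/def2-TZVP are -3.5 kcal/mol (the hydroxy member) and -5.7 kcal/mol (the phenyl member): the phenyl member is lower in reaction energy by 2.2 kcal/mol.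

Run the phenyl member's reaction forwards and the hydroxy member's backwards, on paper: the energy of that exchange is the phenyl member's reaction energy less the hydroxy member's.

Putting B3LYP-D3(BJ)/def2-TZVP in place of B3LYP-D3(BJ)/def2-SVP shifts the hydroxy member's reaction energy by +0.3 kcal/mol and the phenyl member's by +0.1 kcal/mol; the difference reads -2.0 kcal/mol at B3LYP-D3(BJ)/def2-SVP and -2.2 kcal/mol at B3LYP-D3(BJ)/def2-TZVP and so changes by 0.2 kcal/mol.

The count for this class covers 249 pairs built from 192 reactions: by size, reaction energies shift by 0.5 kcal/mol in the median and differences change by 0.5 kcal/mol; eight in ten differences change by no more than 0.9 kcal/mol; ranking is possible at B3LYP-D3(BJ)/def2-SVP for 184 pairs: at B3LYP-D3(BJ)/def2-TZVP the ranking comes out the same in 166, opposite in none, too close to call in 18; this pair is part of that count.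

Given a further pair from this class, take the difference at B3LYP-D3(BJ)/def2-TZVP to be its value at B3LYP-D3(BJ)/def2-SVP: within 0.9 kcal/mol of that value eight times out of ten; the ranking is kept in 166 of 184 ranked pairs; in this class one reaction energy alone shifts no more than a difference changes: 0.5 kcal/mol against 0.5 kcal/mol in the median; the accuracy of either level is not what these counts test.

This pair's own difference changes by 0.2 kcal/mol between the two settings, within the rule's 0.9 kcal/mol; the phenyl member stays the lower member, at B3LYP-D3(BJ)/def2-SVP and at B3LYP-D3(BJ)/def2-TZVP.

How often such an estimate holds was counted on some computed cases of the class; for further cases it may hold less often.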